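`CC(=O)[C:5]#[N+:2][O-:8].CC[C:1]#[CH:4]`

At the saddle point the reacting atoms C5, N2, O8, C1 and C4 form a ring of five atoms. Three of them come from `CC(=O)[C:5]#[N+:2][O-:8]`, in which C5 carries an acetyl group, N2 a formal positive charge and O8 a formal negative charge. The other two come from the alkyne `CC[C:1]#[CH:4]`, in which C1 bears the ethyl group and C4 a hydrogen. In the drawn structures two bonds form: C5-C4 is a new bond between the two carbon ends, and O8-C1 is a new bond between the oxygen and the substituted alkyne carbon. The triple bond C5-N2 and the triple bond C4-C1 each give up part of their multiplicity within the same step. The result is `CC[c:1]1[o:8][n:2][c:5](C(C)=O)[cH:4]1`, a five-membered heterocycle with the ethyl group next to oxygen and the acetyl group next to nitrogen.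

The saddle point and the minima on both sides were optimised at B3LYP-D3(BJ)/def2-SVP in the gas phase; each of the other levels enters as a single point on those structures. A convention is needed at this point: unless something else is named, an energy here is an electronic energy at B3LYP-D3(BJ)/def2-SVP in the gas phase, and a barrier is counted from the separated molecules. How high is the barrier of this step, and by how much does the number differ when another level is applied to the same structures?

The shifts are taken with the hybrid without its correction term in the same basis set, then the same hybrid in the second basis set, then the range-separated level. According to the calculation, in electronic energy in the gas phase, the change from B3LYP-D3(BJ)/def2-SVP to B3LYP/def2-SVP//B3LYP-D3(BJ)/def2-SVP raises the barrier, counted from the separated molecules, by 5.0 kcal/mol. For the second basis set, in electronic energy in the gas phase, the change from B3LYP-D3(BJ)/def2-SVP to B3LYP/6-31G(d)//B3LYP-D3(BJ)/def2-SVP raises the barrier, counted from the separated molecules, by 3.2 kcal/mol (this shift includes the effect of dropping the dispersion correction). For the remaining level, in electronic energy in the gas phase, the change from B3LYP-D3(BJ)/def2-SVP to ωB97X-D/def2-SVP//B3LYP-D3(BJ)/def2-SVP raises the barrier, counted from the separated molecules, by 4.2 kcal/mol.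

The barriers themselves come next, beginning with the level of the geometry, where the step has a barrier of 4.9 kcal/mol in electronic energy above the separated molecules at B3LYP-D3(BJ)/def2-SVP in the gas phase. The single points then yield a barrier of 9.9 kcal/mol in electronic energy above the separated molecules at B3LYP/def2-SVP//B3LYP-D3(BJ)/def2-SVP in the gas phase. In the second basis set the computed value is a barrier of 8.1 kcal/mol in electronic energy above the separated molecules at B3LYP/6-31G(d)//B3LYP-D3(BJ)/def2-SVP in the gas phase. The series closes with a barrier of 9.1 kcal/mol in electronic energy above the separated molecules at ωB97X-D/def2-SVP//B3LYP-D3(BJ)/def2-SVP in the gas phase.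

What does each level give for the energy of the whole step? The optimised structures give a reaction energy of -85.9 kcal/mol in electronic energy between the separate, relaxed molecules of the two sides at B3LYP-D3(BJ)/def2-SVP in the gas phase. The corresponding single points yield a reaction energy of -80.3 kcal/mol in electronic energy between the separate, relaxed molecules of the two sides at B3LYP/def2-SVP//B3LYP-D3(BJ)/def2-SVP in the gas phase and a reaction energy of -84.2 kcal/mol in electronic energy between the separate, relaxed molecules of the two sides at B3LYP/6-31G(d)//B3LYP-D3(BJ)/def2-SVP in the gas phase. The final entry is a reaction energy of -92.3 kcal/mol in electronic energy between the separate, relaxed molecules of the two sides at ωB97X-D/def2-SVP//B3LYP-D3(BJ)/def2-SVP in the gas phase.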